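`C/[C:1]([CH3:5])=[CH:2]/[CH:9]=[N:6]/c1cc(F)cc(F)c1`

In the starting imine, C1 carries two methyl groups, one of them C5, and C2 and C9 each hold one hydrogen, while N6 carries a phenyl ring with two fluorines, each meta to the ring carbon bonded to N6. The step as drawn is `C/[C:1]([CH3:5])=[CH:2]/[CH:9]=[N:6]/c1cc(F)cc(F)c1>>C[C:1](=[CH2:5])/[CH:2]=[CH:9]\[NH:6]c1cc(F)cc(F)c1`, from the imine `CC(C)=C/C=N/c1cc(F)cc(F)c1` to the dienamine `[CH2:5]=[C:1](C)/[CH:2]=[CH:9]\[NH:6]c1cc(F)cc(F)c1`. The step drawn here, read from left to right, is a [1,5] sigmatropic shift of hydrogen from a methyl group, cis to the imine carbon and facing the lone pair of nitrogen, to the nitrogen of a 1-azadiene, giving a dienamine. The hydrogen in question is H5, one of the three on C5. The other methyl group on C1 stands trans to C9 across the C1-C2 double bond. Across the C9-N6 double bond of the imine, the fluorinated ring stands trans to C2. On the product side, the H5-N6 bond is new and the H5-C5 bond is gone. N6 now holds the former H5, the fluorinated ring and C9. C5 has two hydrogens left and is the methylene end of the dienamine. C5-C1 rises to a double bond and C1-C2 drops to a single bond. C2-C9 rises to a double bond and C9-N6 drops to a single bond. Across the C2-C9 double bond of the product, C1 and N6 stand cis. The two levels differ in how the energy is computed, not in the structures: the geometries are those of B3LYP-D3(BJ)/def2-SVP; each reaction energy is taken between the reactant and the product, each at its lowest located minimum; the energies are electronic, in the gas phase. From M06-2X/def2-TZVP to ωB97M-V/def2-TZVP this step's reaction energy goes from 0.8 kcal/mol to 2.0 kcal/mol: the reaction energy shifts by +1.2 kcal/mol. Among the 71 steps counted for this class, the shift has a median of +1.1 kcal/mol, eight of ten from +0.7 kcal/mol to +1.4 kcal/mol; this step, one of those counted, lies inside that span. For a further step of this class, add 1.1 kcal/mol to its reaction energy at M06-2X/def2-TZVP to estimate the one at ωB97M-V/def2-TZVP, allowing 0.4 kcal/mol, that span's farthest reach from its median; what the margin covers is the shift's spread among the counted steps, not the error of either level. Applied to this step, the rule turns 0.8 kcal/mol into 1.9 kcal/mol (plus 1.1 kcal/mol); at ωB97M-V/def2-TZVP the calculation gives 2.0 kcal/mol; the difference, 0.1 kcal/mol, is inside the margin.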